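What does the step `Fc1c(F)c(F)c([C:3]([CH:2]=[C:7]=[O:10])=[O:5])c(F)c1F.CO[C:4]#[CH:8]>>CO[c:4]1[o:5][c:3](-c2c(F)c(F)c(F)c(F)c2F)[cH:2][c:7](=[O:10])[cH:8]1` do at its reacting atoms, and how high is its barrier?

A pentafluorophenyl ring stands on C3, which also carries the carbonyl oxygen O5. Next to C3 lies C2, a carbon with one hydrogen, and C2 is doubly bonded to C7, the central carbon of the ketene unit, which ends in O10. In the partner, a methoxy group stands on C4, and C8, at the other end of the triple bond, bears one hydrogen. The ketene molecule thus holds a chain of four atoms, O5, C3, C2 and C7, joined double, single, double. The alkyne adds two atoms, C4 and C8. Four atoms and two atoms make six, so a ring closes when the ends of the chain meet the ends of the alkyne.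

The product shows which ends meet. Each end of the alkyne receives one new bond: C4, with its methoxy group, takes the oxygen O5, and C8, with its hydrogen, takes the ketene carbon C7. Two bonds form in the same step, and no atom leaves. Read around the product, the ring runs O5, C3, C2, C7, C8, C4 and back to O5, six atoms in all, with the pentafluorophenyl ring on C3, the methoxy group on C4 and O10 outside the ring on C7. The product is a pyranone. Along the old chain, the pattern of bonds changes from double, single, double to single, double, single. The height of the barrier to this ring closure comes from the calculation.

No structure was relaxed in a solvent: each number there rests on single points at the gas-phase geometries and is set against the gas phase; energies are electronic, at B3LYP-D3(BJ)/def2-SVP, the barrier counted from the complex of the two partners; 0.5 kcal/mol or less counts as about the same. The calculation gives this step a barrier of 10.0 kcal/mol in the gas phase. Acetonitrile raises the barrier by 0.8 kcal/mol in the conductor-like model and raises it by 0.9 kcal/mol in SMD. Toluene raises the barrier by 0.4 kcal/mol in the conductor-like model and raises it by 0.1 kcal/mol in SMD: both count as about the same as in the gas phase. Acetonitrile and toluene leave the barrier about where the other does, 0.4 kcal/mol apart, both in the conductor-like model. The charges are IAO charges. The labelled atoms are, as drawn, the ketene atoms C2, C7 and O10, the carbonyl atoms C3 and O5, and the alkyne carbons C4 and C8: O5-C4 and C7-C8 form, C3-C2 rises to a double bond, O5-C3 and C2-C7 each drop to a single bond, C4-C8 drops to a double bond, and O10-C7 is drawn double on both sides. Signs aside, the labelled atoms bear about as much charge at the transition state as at the reactant end of the path. In every 100 steps computed alike whose labelled atoms bear about as much charge, signs aside, at the transition state, acetonitrile in the conductor-like model lowers the barrier in 46, raises it in 18 and leaves it about the same in 36: this step belongs to the 18 with the higher barrier; in SMD acetonitrile raises this step's barrier.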